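Start with the two partners as drawn, `[CH2:9]=[NH+:7][CH2-:1]` and `CO/[CH:4]=[CH:2]/C`. In the first, C1 and C9 are bare methylene ends on either side of N7. N7 carries one hydrogen and the formal positive charge, and the formal negative charge sits on C1. In the second, C4 carries the methoxy group and C2 carries the methyl group, and the two groups stand trans across the double bond. What has to happen? You can read it from the reaction as drawn, `[CH2:9]=[NH+:7][CH2-:1].CO/[CH:4]=[CH:2]/C>>CO[C@@H:4]1[CH2:1][NH:7][CH2:9][C@H:2]1C`. C9-C2 forms, C1-C4 forms, and a ring of five atoms closes. C2-C4 drops to a single bond, and so does C9-N7.

Where, then, is the fork? Each path makes C9-C2 and C1-C4, and the paths differ by name. Path 1 goes through an endo transition state and ends in `CO[C@H:4]1[CH2:1][NH:7][CH2:9][C@@H:2]1C`. Endo and exo go by the alkene's methyl group here, and not by its ether group. Path 2 goes through an exo transition state and ends in `CO[C@@H:4]1[CH2:1][NH:7][CH2:9][C@H:2]1C`. The two products as drawn are mirror images, with opposite configurations at both C2 and C4, but the hand drawn is arbitrary, as each path gives both enantiomers.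

What might you guess from the structures alone? The forecaster reasoned that the substituents on the alkene would decide between the paths. The forecaster reasoned that on path 1 the methoxy oxygen would come close to the hydrogen on N7, and that this contact would ease the transition state. It thought that the positive nitrogen would make that hydrogen acidic. The forecaster argued that path 2 would lose that contact. The forecaster expected that path 1 would have the lower barrier.

Now for the energies: unless something else is named, an energy here is an electronic energy at ωB97M-V/def2-TZVP on geometries from B3LYP-D3(BJ)/def2-SVP in the gas phase and a barrier is counted from the separated molecules. The blind forecast that path 1 would have the lower barrier does not hold: the barrier in electronic energy above the separated molecules at ωB97M-V/def2-TZVP//B3LYP-D3(BJ)/def2-SVP in the gas phase on path 2, 3.6 kcal/mol, and that on path 1, 4.1 kcal/mol, are about the same.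

What do the two saddle points look like? On path 2 the calculation finds 2.42 Å for C9-C2 and 2.46 Å for C1-C4 at the transition state of path 2. The optimised structure on path 1 has 2.37 Å for C9-C2 and 2.54 Å for C1-C4 at the transition state of path 1.

And the two barriers, side by side? The barrier in electronic energy above the separated molecules at ωB97M-V/def2-TZVP//B3LYP-D3(BJ)/def2-SVP in the gas phase of path 1 and that of path 2 lie 0.5 kcal/mol apart, which counts as about the same. Path 2 and path 1 lie too close to name a winner.

What, then, tells the two transition states apart? Take the new bonds one at a time, and you have the contrast in geometry. C9-C2 at the transition state of path 2, 2.42 Å, is longer than that bond at the transition state of path 1, 2.37 Å, and C1-C4 at the transition state of path 2, 2.46 Å, is shorter than that bond at the transition state of path 1, 2.54 Å.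

How far has each bond come? For that question you need a measure of bonding: bond orders are Wiberg bond orders in the IAO basis, at B3LYP-D3(BJ)/def2-SVP. C9-C2 and C1-C4 are about equally far along at the transition state of path 2. Now turn to the endo path: at the transition state of path 1, C9-C2 and C1-C4 are about equally far along. Set side by side, the two paths are about the same in the share of its change in bond order that C9-C2 has made and the share of its change in bond order that C1-C4 has made, all at the transition state. And where along the reaction coordinate do these saddle points stand? The transition state is early in both paths.

What about the far end of each path, the two products you saw drawn? The reaction energy in electronic energy between the separate, relaxed molecules of the two sides at ωB97M-V/def2-TZVP//B3LYP-D3(BJ)/def2-SVP in the gas phase on path 2, -70.7 kcal/mol, and that on path 1, -70.7 kcal/mol, are about the same.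

One more pair of barriers remains for you to read, taken directly on the geometries themselves. The barrier in electronic energy above the separated molecules at B3LYP-D3(BJ)/def2-SVP in the gas phase on path 2, 1.8 kcal/mol, and that on path 1, 2.1 kcal/mol, are about the same.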